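The two ketones differ in a single group: `C[C:9](=[O:5])CC1OCCO1` carries a dioxolanyl group, and `C[C:9](=[O:5])CCC#N` carries a cyanomethyl group at the same place. That group stands on the methylene carbon bonded to C9, the carbonyl carbon, and it is one atom removed from C9. Both ketones meet the same partner, `[BH3-][NH3+]`, in one step: `[BH3-:3][NH3+:8].C[C:9](CC1OCCO1)=[O:5]>>[BH2:3][NH2:8].C[C@@H:9](CC1OCCO1)[OH:5]`. Two bonds form, H3-C9 and H8-O5, and two break, B3-H3 and H8-N8, while C9-O5 drops to a single bond. What has to be known? Does a group at this distance touch the barrier at all, and by how much? Does it touch the four bonds at the transition state, and which of them?

What follows is electronic energy at ωB97M-V/def2-TZVP on geometries from B3LYP-D3(BJ)/def2-SVP in the gas phase wherever nothing else is named, with each barrier counted from the separated molecules. The barrier needs settling before anything else: from the 1,3-dioxolan-2-yl member to the cyanomethyl member the barrier in electronic energy above the separated molecules at ωB97M-V/def2-TZVP//B3LYP-D3(BJ)/def2-SVP in the gas phase goes down by 3.9 kcal/mol, from 7.0 kcal/mol to 3.1 kcal/mol.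

Now the transition states, and the bond orders are of Wiberg's kind, in the IAO basis, at B3LYP-D3(BJ)/def2-SVP. The methylene carbon bearing the group is bonded to C9, and the new bond at C9 is H3-C9. How long is it in each member? H3-C9 at the transition state of the cyanomethyl member, 1.35 Å, is shorter than that bond at the transition state of the 1,3-dioxolan-2-yl member, 1.41 Å. How far has it come? The share of its change in bond order that H3-C9 has made at the transition state of the 1,3-dioxolan-2-yl member, 43%, is smaller than that at the transition state of the cyanomethyl member, 49%. Its hydrogen comes from boron, and the bond to check next is B3-H3: the share of its change in bond order that B3-H3 has made at the transition state of the cyanomethyl member, 51%, is larger than that at the transition state of the 1,3-dioxolan-2-yl member, 45%. Do these two bonds keep pace within each member? B3-H3 and H3-C9 are about equally far along at the transition state of the 1,3-dioxolan-2-yl member, and at the transition state of the cyanomethyl member, B3-H3 and H3-C9 are about equally far along.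

The other hydrogen, H8, passes from N8 to O5. How long is the breaking bond in each member? H8-N8 at the transition state of the cyanomethyl member, 1.14 Å, is shorter than that bond at the transition state of the 1,3-dioxolan-2-yl member, 1.18 Å. What of the shares of change on this side? The two members are about the same in the share of its change in bond order that H8-O5 has made and the share of its change in bond order that H8-N8 has made, all at the transition state. Can the two hydrogens be told apart in the cyanomethyl member? H3-C9 is further along than H8-O5 at the transition state of the cyanomethyl member, and at the transition state of the cyanomethyl member, B3-H3 is further along than H8-N8.

Where does the step end for each ketone? In the calculation, the reaction energy in electronic energy between the separate, relaxed molecules of the two sides at ωB97M-V/def2-TZVP//B3LYP-D3(BJ)/def2-SVP in the gas phase for the 1,3-dioxolan-2-yl member, -21.4 kcal/mol, and that for the cyanomethyl member, -20.8 kcal/mol, are about the same.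

One distance remains, at the new bond to O5. H8-O5 at the transition state of the 1,3-dioxolan-2-yl member, 1.32 Å, is shorter than that bond at the transition state of the cyanomethyl member, 1.38 Å. Does this distance go along with the barrier?

In this pair the lower barrier in electronic energy above the separated molecules at ωB97M-V/def2-TZVP//B3LYP-D3(BJ)/def2-SVP in the gas phase goes with the longer H8-O5 distance at the transition state.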